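Faced with `c1c(/C=C/C(c2cccc(c2)N)=O)nc2ccccc2[n:3]1.[Br:1][CH2:5]C=C>>c1c(N)cc(C(/C=C/c2c[n+:3]([CH2:5]C=C)c3c(cccc3)n2)=O)cc1.[Br-:1]`, the forecaster thought of the charges: two neutral molecules would give a cation and an anion.

The change drawn is an SN2 attack on an alkyl halide by a pyridine-type nitrogen.

What should that separation of charge cost? The forecaster judged that it would strongly disfavour the step. It expected a transition state carrying a large dipole. It expected that transition state to be late, with the breaking bond well stretched and the forming bond fairly advanced.

How willing should the ring nitrogen be? The forecaster thought N3 a weak nucleophile. It reasoned that the second ring nitrogen and the fused benzene ring would draw charge away from N3. It expected the conjugated enone chain to pull the same way. These effects should raise the barrier relative to a simple pyridine.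

What should work the other way? The forecaster expected the allyl group to help through overlap of its vinyl pi system with C5. It judged bromide a good leaving group. It thought the large substrate should spread the positive charge. It assumed that attractive contacts between the partners would also reduce the apparent barrier. From this balance the forecaster inferred a single figure for the barrier.

How long should the two bonds be? The forecaster reasoned that the weak nucleophile would push the transition state slightly later. It expected C5-Br1 to be clearly stretched beyond its length in the reactant. It expected N3-C5 to remain clearly longer than in the product.

How large is the barrier? Gas-phase electronic energy is meant, counted from the isolated molecules, unless said otherwise. Energies and structures were taken from OrbMol v2, which is a neural network potential. For this step the computation returns a 31.1 kcal/mol barrier. The blind guess of 24.0 kcal/mol for the barrier proved 7.1 kcal/mol too low. The path began from a single starting conformer.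

What does the saddle point look like? Charges and Wiberg bond orders stem from GFN2-xTB. The two changing bonds appear there with an N3-C5 bond order of 0.45 in the transition structure and a C5-Br1 bond order of 0.35. The geometry at C5 has N3-C5-Br1 at 169° in the transition state.

Now N3-C5, the bond that forms. The optimised structures give an N3-C5 length of 1.48 Å in the path's last minimum and N3-C5 measuring 1.90 Å at the transition state. The guess of 1.98 Å for N3-C5 proved 0.08 Å too long.

Now for C5-Br1, the bond that breaks. The calculation gives C5-Br1 measuring 1.96 Å at the start of the path and C5-Br1 measuring 2.57 Å in the transition structure. The forecast of 2.52 Å for C5-Br1 proved 0.05 Å too short. The potential imitates ωB97M-V with def2-TZVPD.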